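Notes to self on what "the barrier" means for this cycloaddition. The diene `[CH2:2]=[CH:7]/[CH:1]=[CH:3]/F` carries a fluorine on C3, while its other terminus C2 is a plain methylene end. The quinone `O=C1[CH:9]=[CH:4]C(=O)C(Cl)=C1` is a six-membered ring with two carbonyl groups. Its reacting atoms C4 and C9 each bear one hydrogen and each sit next to a carbonyl carbon; the chlorine sits on the other ring double bond, which stays as it is.

Reading the drawn product `O=C1C(Cl)=CC(=O)[C@H:9]2[CH2:2][CH:7]=[CH:1][C@@H:3](F)[C@@H:4]12`: C2-C9 forms and C3-C4 forms. C2-C7 drops to a single bond, C1-C3 drops to a single bond, and C9-C4 drops to a single bond. C7-C1 rises to a double bond. The reacting atoms form a ring of six at the transition state, and its shape is endo.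

There is one saddle point, yet several numbers can be quoted for it. How high is it in each kind of energy, and from which zero? One reminder ahead of any number, on the treatment of low modes. Every vibration's entropy is placed between the harmonic-oscillator value and the free-rotor value, sliding toward the rotor as the vibration gets softer, and everything apart from the entropy stays harmonic. The convention comes next: unless something else is named, an energy here is an electronic energy at ωB97M-V/def2-TZVP on geometries from B3LYP-D3(BJ)/def2-SVP in the gas phase, and a barrier is counted from the separated molecules.

For the bare climb the calculation finds a barrier of 13.3 kcal/mol in electronic energy above the separated molecules at ωB97M-V/def2-TZVP//B3LYP-D3(BJ)/def2-SVP in the gas phase. With vibrations in their ground state added, I get a barrier of 15.1 kcal/mol in electronic energy with zero-point energy above the separated molecules at ωB97M-V/def2-TZVP//B3LYP-D3(BJ)/def2-SVP in the gas phase. The thermal version is a barrier of 14.2 kcal/mol in enthalpy above the separated molecules at ωB97M-V/def2-TZVP//B3LYP-D3(BJ)/def2-SVP in the gas phase. Next in the series comes a barrier of 28.8 kcal/mol in free energy (harmonic, 1 atm) above the separated molecules at ωB97M-V/def2-TZVP//B3LYP-D3(BJ)/def2-SVP in the gas phase. With the soft vibrations handled as in the reminder, the computed value is a barrier of 29.4 kcal/mol in free energy (low modes after Grimme, 1 atm) above the separated molecules at ωB97M-V/def2-TZVP//B3LYP-D3(BJ)/def2-SVP in the gas phase. Changing the standard state as well leaves a barrier of 27.5 kcal/mol in free energy (low modes after Grimme, 1 M) above the separated molecules at ωB97M-V/def2-TZVP//B3LYP-D3(BJ)/def2-SVP in the gas phase.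

Now the other question: where does the count start? The two partners can form a complex ahead of the saddle point, and that complex is a zero of its own. From there the optimised structures yield a barrier of 15.6 kcal/mol in electronic energy above the complex of the two partners at ωB97M-V/def2-TZVP//B3LYP-D3(BJ)/def2-SVP in the gas phase. On the same zero, with the Grimme treatment, the value to write down is a barrier of 18.4 kcal/mol in free energy (low modes after Grimme, 1 M) above the complex of the two partners at ωB97M-V/def2-TZVP//B3LYP-D3(BJ)/def2-SVP in the gas phase. How far apart do the two zeros lie at the level of the geometries? Here counted from the complex of the two partners the barrier in electronic energy at B3LYP-D3(BJ)/def2-SVP in the gas phase is 5.6 kcal/mol higher than counted from the separated molecules. The depth of the complex is no sharp number here: in a double-zeta basis close partners borrow each other's basis functions, and that lowers both the complex and the transition state by a few kcal/mol against the separated molecules.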